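`N#Cc1cccc([C@@H:1]2[CH:8]=[CH:5][CH2:7][S:2]2(=O)=O)c1`

Two bonds have to break, C1-S2 and C7-S2, and both end at the same sulfur atom, S2. No bond forms between atoms that were apart. What remains are changes of order along one carbon chain: C1-C8 rises to a double bond, C5-C7 rises to a double bond, and C8-C5 drops to a single bond.

What does that mean for the molecule as drawn? The reactant `N#Cc1cccc([C@@H]2C=CCS2(=O)=O)c1` is a five-membered ring of four carbons and one sulfur, and the sulfur carries two oxygens. The labelled form `N#Cc1cccc([C@@H:1]2[CH:8]=[CH:5][CH2:7][S:2]2(=O)=O)c1` shows which atom is which. C1 is the ring carbon that bears the benzene ring with its cyano group, and the methylene carbon C7 is the other neighbour of S2. Take S2 out and the ring is open: the chain C1, C8, C5, C7 remains, with the benzene ring still on C1. The products are the diene `C=C/C=C\c1cccc(C#N)c1` and sulfur dioxide, `O=S=O`.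

A sceptic has to know three things here, and the drawing supplies none of them. Where on the path does the transition state lie? Do the two bonds to sulfur change together or one after the other? How high is the barrier?

Any figure needs its terms fixed, so those come now. The level is B3LYP-D3(BJ)/def2-SVP in the gas phase and the energies are given in electronic energy, unless something else is named; a barrier is counted from the minimum at the reactant end of the path. The bond orders are of Wiberg's kind, in the IAO basis.

Take the sulfur atom and its two carbon neighbours at the near end of the stretch, and read the two bonds there. 1% into the stretch of the path in which the bonds change, the electronic energy at B3LYP-D3(BJ)/def2-SVP in the gas phase stands at 3.9 kcal/mol above the minimum at the reactant end of the path; C1-S2 is 1.97 Å long (bond order 0.63), C7-S2 is 1.85 Å long (0.73).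

What has to be known next is how the two bonds share the path, so each gets its own mark. C1-S2 is half changed at 40% of the stretch of the path in which the bonds change, and C7-S2 is half changed at 51% of that stretch. Is that one event along the path, or two? Along the path the bonds change in one stage.

And the transition state, where does it stand on this stretch? The transition state lies at 51% of the stretch of the path in which the bonds change. How is that position to be read against the changes in the bonds? Judged by how far the bond changes have come, the transition state is central.

A position is one thing and a height is another. What does it take to reach the saddle point? The calculation gives a barrier in electronic energy above the minimum at the reactant end of the path at B3LYP-D3(BJ)/def2-SVP in the gas phase that comes to 19.0 kcal/mol. What does a second level make of the same path? Right beside that figure stands a barrier in electronic energy above the minimum at the reactant end of the path at ωB97M-V/def2-TZVP//B3LYP-D3(BJ)/def2-SVP in the gas phase that comes to 34.2 kcal/mol.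

One stretch is still to be inspected: the far side of the saddle point, on the way to the diene and sulfur dioxide. The same two bonds to sulfur are the ones to read there. 76% into the stretch of the path in which the bonds change, the electronic energy at B3LYP-D3(BJ)/def2-SVP in the gas phase stands at 14.1 kcal/mol above the minimum at the reactant end of the path; C1-S2 is 2.69 Å long (bond order 0.10), C7-S2 is 2.56 Å long (0.15).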